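Here is the step for today: `C[S@@:4]([CH2:1][CH:2]=[CH2:6])=[N:5]C=O>>C[S:4][N:5](C=O)[CH2:6][CH:2]=[CH2:1]`. As drawn, from left to right, this step is a [2,3] rearrangement of an allyl sulfilimine to an N-allyl sulfenamide.

What sits on S4 in the reactant? You find a methyl group, the methylene carbon C1 and a doubly bound N5, and N5 in turn carries a formyl group. Where does the chain from C1 lead? It runs to C2, a carbon with one hydrogen, and C2 is double-bonded to the terminal methylene carbon C6. S4 is drawn as a stereocentre on this side.

And the product? Here N5 has three partners: S4, the formyl carbon and C6. S4 carries the methyl group and N5 alone, and it is drawn as no stereocentre. C6 is now a methylene carbon between N5 and C2, and C1 is the terminal methylene carbon.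

Which bonds differ? C6-N5 is new and C1-S4 is gone. C2-C1 rises to a double bond, and C6-C2 and S4-N5 each drop to a single bond.

One set of geometries, optimised at B3LYP-D3(BJ)/def2-SVP, serves both levels; all energies are electronic energies in the gas phase; each reaction energy is taken between the reactant and the product, each at its lowest located minimum. At B3LYP-D3(BJ)/def2-SVP this step's reaction energy is -29.1 kcal/mol; at B3LYP-D3(BJ)/def2-TZVP it is -20.7 kcal/mol: a shift of +8.4 kcal/mol. Within the class, over 70 counted steps, the shift has a median of +8.7 kcal/mol, eight of ten from +7.9 kcal/mol to +9.6 kcal/mol; this step, one of those counted, lies inside that span. As to a further step of the class, add 8.7 kcal/mol to its reaction energy at B3LYP-D3(BJ)/def2-SVP to estimate the one at B3LYP-D3(BJ)/def2-TZVP; 0.9 kcal/mol is the margin, as far as that span reaches from the median; that margin is on the change of level alone. On this step: -29.1 kcal/mol plus 8.7 kcal/mol gives -20.4 kcal/mol; the value computed at B3LYP-D3(BJ)/def2-TZVP is -20.7 kcal/mol, 0.3 kcal/mol away, inside the margin; the rule aside, 8.4 kcal/mol separates the value at B3LYP-D3(BJ)/def2-SVP from the value at B3LYP-D3(BJ)/def2-TZVP.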